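Take a look at this step, class: `CC(=O)c1ccc([C:8]#[N+:9][CH-:2][C:3](C(F)(F)F)=[CH2:6])cc1>>CC(=O)c1ccc([C:8]2=[N:9][CH:2]=[C:3](C(F)(F)F)[CH2:6]2)cc1`. Read the two sides against each other and you find one bond to make, C8-C6, and no bond to break. The rest is a reshuffling of bond orders: C3-C6 drops to a single bond, C2-C3 rises to a double bond, and C8-N9 drops to a double bond. The formal charges on N9 and C2 are gone on the right-hand side. The aryl ring with its acetyl group stands on C8, and the trifluoromethyl group stands on C3. The product carries a five-membered ring.

As drawn, from left to right, this step is a 1,5-electrocyclisation of a C-vinyl nitrile ylide.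

So what do you want to know? How high is the barrier to that closure? Is it one number, or does it shift when you change the kind of energy? And what happens when you change the level of theory on the same geometries?

Let us fix the convention. Unless something else is named, an energy here is an electronic energy at ωB97M-V/def2-TZVP on geometries from B3LYP-D3(BJ)/def2-SVP in the gas phase and a barrier is counted from the reactant at its lowest located minimum. The climb to the saddle point comes to a barrier of 8.8 kcal/mol at ωB97M-V/def2-TZVP//B3LYP-D3(BJ)/def2-SVP in the gas phase, in electronic energy, above the reactant at its lowest located minimum.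

Now walk along the kinds of energy. With zero-point energy you reach a barrier of 8.4 kcal/mol at ωB97M-V/def2-TZVP//B3LYP-D3(BJ)/def2-SVP in the gas phase, in electronic energy with zero-point energy, above the reactant at its lowest located minimum. Enthalpy is the next stop, and there you read a barrier of 7.9 kcal/mol at ωB97M-V/def2-TZVP//B3LYP-D3(BJ)/def2-SVP in the gas phase, in enthalpy, above the reactant at its lowest located minimum.

What about free energy? The free energy of activation is the free-energy difference between the saddle point and the reactant, and it is the quantity that enters the rate constant of transition state theory. For this step the calculation has a barrier of 9.1 kcal/mol at ωB97M-V/def2-TZVP//B3LYP-D3(BJ)/def2-SVP in the gas phase, in free energy (harmonic, 1 atm), above the reactant at its lowest located minimum. Treat the low modes after Grimme and you have a barrier of 8.9 kcal/mol at ωB97M-V/def2-TZVP//B3LYP-D3(BJ)/def2-SVP in the gas phase, in free energy (low modes after Grimme, 1 atm), above the reactant at its lowest located minimum. Now change the standard state. The harmonic treatment then gives a barrier of 9.1 kcal/mol at ωB97M-V/def2-TZVP//B3LYP-D3(BJ)/def2-SVP in the gas phase, in free energy (harmonic, 1 M), above the reactant at its lowest located minimum. The Grimme treatment gives a barrier of 8.9 kcal/mol at ωB97M-V/def2-TZVP//B3LYP-D3(BJ)/def2-SVP in the gas phase, in free energy (low modes after Grimme, 1 M), above the reactant at its lowest located minimum.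

Does the kind of energy move the barrier at the geometry's own level too? At B3LYP-D3(BJ)/def2-SVP in the gas phase, enthalpy in place of electronic energy moves the barrier, counted from the reactant at its lowest located minimum, by 0.9 kcal/mol: the two values count as about the same. At B3LYP-D3(BJ)/def2-SVP in the gas phase, free energy (harmonic, 1 atm) in place of electronic energy moves the barrier, counted from the reactant at its lowest located minimum, by 0.3 kcal/mol: the two values count as about the same.

Now the level of theory. Keeping the structures of the saddle point and of the minima on both sides as B3LYP-D3(BJ)/def2-SVP gave them, the barrier in electronic energy above the reactant at its lowest located minimum in the gas phase is 13.1 kcal/mol at B3LYP-D3(BJ)/def2-SVP, 11.8 kcal/mol at B3LYP-D3(BJ)/6-31G(d), 12.3 kcal/mol at M06-2X/def2-TZVP and 8.8 kcal/mol at ωB97M-V/def2-TZVP. And measured from the geometry's own level? Going from B3LYP-D3(BJ)/def2-SVP to B3LYP-D3(BJ)/6-31G(d)//B3LYP-D3(BJ)/def2-SVP, in electronic energy in the gas phase, lowers the barrier, counted from the reactant at its lowest located minimum, by 1.3 kcal/mol. Going from B3LYP-D3(BJ)/def2-SVP to M06-2X/def2-TZVP//B3LYP-D3(BJ)/def2-SVP, in electronic energy in the gas phase, moves the barrier, counted from the reactant at its lowest located minimum, by 0.8 kcal/mol: the two values count as about the same.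

Where does the closure lead? You arrive at `CC(=O)c1ccc(C2=NC=C(C(F)(F)F)C2)cc1`. The step shows a -44.8 kcal/mol reaction energy at B3LYP-D3(BJ)/def2-SVP in the gas phase, in electronic energy, between the minima at the two ends of the path. The closure has a -52.7 kcal/mol reaction energy at ωB97M-V/def2-TZVP//B3LYP-D3(BJ)/def2-SVP in the gas phase, in electronic energy, between the minima at the two ends of the path.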